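At the reactant end of the path, every bond stands as drawn on the left of this reaction: `COC(=O)[N-:4]/[N+:8](C)=[N:5]/C.C1C[CH:3]=[CH:9]O1>>COC(=O)[N:4]1[N:8](C)[N:5](C)[C@@H:9]2OCC[C@H:3]12`. As drawn, from left to right, this step is a 1,3-dipolar cycloaddition of an azimine to an alkene.

Take the two partners one at a time, as you would sort out two bottles on the shelf. The azimine `COC(=O)[N-:4]/[N+:8](C)=[N:5]/C` is an open chain of three nitrogens, N4, N8 and N5. N4 carries the formal negative charge and bears an ester group, a methoxycarbonyl, through its carbonyl carbon. N8, the middle atom, carries the formal positive charge and bears a methyl group. N5 has a double bond to N8 and bears a methyl group of its own. The alkene `C1C[CH:3]=[CH:9]O1` is a ring of five atoms: one oxygen, two methylene carbons and the two alkene carbons C9 and C3. Each of these alkene carbons bears one hydrogen. The ring oxygen sits directly on C9, and a ring methylene sits on C3, so the two ends of the double bond carry different neighbours.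

Now pair up the ends. The chain offers N4 and N5, and the alkene offers C3 and C9. N5-C9 forms, and N4-C3 forms in the same step. Those are the two new bonds. No bond breaks outright as drawn. N5-N8 drops to a single bond, and C9-C3 drops to a single bond. The chain of three nitrogens stays in one piece throughout, and the oxygen stays on C9.

The product `COC(=O)[N:4]1[N:8](C)[N:5](C)[C@@H:9]2OCC[C@H:3]12` is a bicycle. Its new ring runs N4, N8, N5, C9, C3 and has five atoms. It shares the C9-C3 edge with the old oxygen ring. All three nitrogens are neutral as drawn, each with three single bonds: N4 keeps the ester group, while N8 and N5 keep their methyl groups. C9 now holds nitrogen and oxygen side by side, and C3 holds nitrogen and the ring methylene. Both carbons are stereocentres in the drawing.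

Between these ends lies the saddle point, where the reacting atoms form a ring of five atoms, and its shape is exo.

Energies are electronic, at B3LYP-D3(BJ)/def2-SVP in the gas phase, counted from the complex of the two partners; how far a bond has come means the share made of its change in Wiberg bond order between the path's two ends. This step's barrier is 15.5 kcal/mol and its reaction energy -33.1 kcal/mol. At the saddle point N5-C9 measures 2.14 Å (bond order 0.34) and N4-C3 measures 2.17 Å (bond order 0.32). The 45 steps of its class, computed alike, have a median of 39% for how far the two forming bonds have come at the saddle point, and eight of ten lie between 35% and 41%; here it is 34% on the mean: this step lies at the lower edge of that span, within a point of its end. Halved at the median of their reaction energies, -26.9 kcal/mol, these steps show a median of 38% at the saddle points of the more downhill half and of 40% in the other half: in this class the bonds have come less far at the saddle points of the more downhill steps; this step is of the more downhill half. Beside two other classes computed alike, from the most downhill on, each with its median reaction energy and the median of how far the bonds have come at its saddle points: a 1,3-dipolar cycloaddition of an azomethine imine to an alkene, 120 steps: -37.5 kcal/mol, 31%; this step's class, 45 steps: -26.9 kcal/mol, 39%; a Nazarov cyclisation, 34 steps: -2.8 kcal/mol, 45%. A next step of this step's class has 4 points to allow for around the class's median: eight of ten or more of its steps keep within that; less far the more downhill that next step is.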